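Start with the drawing: `CO[C:8]([CH:3]=[CH2:4])=[CH2:9].C/[CH:1]=[CH:2]/C=O>>CO[C:8]1=[CH:3][CH2:4][C@H:2](C=O)[C@@H:1](C)[CH2:9]1`. The diene `[CH2:4]=[CH:3][C:8](=[CH2:9])OC` carries a methoxy group on C8, and C8 stands between C3 and C9. The dienophile `C/[CH:1]=[CH:2]/C=O` has a methyl group on C1 and a formyl group on C2. C4-C2 forms and C9-C1 forms, and a ring of six carbons closes. C3-C8 rises to a double bond, while C4-C3, C8-C9 and C2-C1 each drop to a single bond. C8 itself gains no new bond, but it is directly attached to C9, which does. The bromo member, `C=CC(=C)Br`, has bromine in that same place and the same dienophile.

The forecaster reasoned that the methoxy group would be a strong donor through its lone pair and would suit a dienophile bearing an aldehyde. It thought that bromine would be a weaker donor and would also withdraw inductively. The forecaster expected the methoxy member to have the lower barrier, and it guessed a definite figure for the gap between the two.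

Unless something else is named, barriers are counted from the separated molecules and given in electronic energy, in the gas phase, at ωB97M-V/def2-TZVP//B3LYP-D3(BJ)/def2-SVP. The blind forecast that the methoxy member would have the lower barrier holds: the barrier in electronic energy above the separated molecules at ωB97M-V/def2-TZVP//B3LYP-D3(BJ)/def2-SVP in the gas phase for the methoxy member, 17.4 kcal/mol, is lower than that for the bromo member, 19.5 kcal/mol. On the size of the gap, the blind forecast of 4.0 kcal/mol for the gap by which the methoxy member would lie below the other, both barriers taken in electronic energy above the separated molecules at ωB97M-V/def2-TZVP//B3LYP-D3(BJ)/def2-SVP in the gas phase, came out 1.9 kcal/mol too large, which counts as a hit. Put side by side, the barrier in electronic energy above the separated molecules at ωB97M-V/def2-TZVP//B3LYP-D3(BJ)/def2-SVP in the gas phase of the bromo member lies 2.1 kcal/mol above that of the methoxy member.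

Now the two transition states, bond by bond. The charges are IAO charges and the bond orders are of Wiberg's kind, in the IAO basis, at B3LYP-D3(BJ)/def2-SVP. The changed group stands beside C9, and the bond to ask about next is C9-C1, with C4-C2 as its partner. C9-C1 is further along than C4-C2 at the transition state of the methoxy member, and at the transition state of the bromo member, C9-C1 is further along than C4-C2. How evenly do the two new bonds come along in each member? The synchronicity at the transition state of the methoxy member, 0.46, is smaller than that at the transition state of the bromo member, 0.69.

Stepping back from the single bonds, the transition state is early in both members, and the two members are about the same in the mean share of their change in bond order that the two forming bonds have made, the charge on C4 and the charge on C1, all at the transition state. The atom beside the changed group comes next, and on it the charge on C9 at the transition state of the bromo member, -0.26 e, is more positive than that at the transition state of the methoxy member, -0.30 e.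

At the end of the step, the reaction energy in electronic energy between the separate, relaxed molecules of the two sides at ωB97M-V/def2-TZVP//B3LYP-D3(BJ)/def2-SVP in the gas phase for the bromo member, -44.0 kcal/mol, is lower than that for the methoxy member, -41.9 kcal/mol. The method used for the geometries gives its own pair of barriers, and there the barrier in electronic energy above the separated molecules at B3LYP-D3(BJ)/def2-SVP in the gas phase for the methoxy member, 9.0 kcal/mol, is lower than that for the bromo member, 12.5 kcal/mol.

One atom remains to look at: C2, the carbon that carries the formyl group. The charge on C2 at the transition state of the methoxy member, -0.24 e, is more negative than that at the transition state of the bromo member, -0.20 e. Does the charge on C2 go along with the barrier here?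

In this pair the lower barrier in electronic energy above the separated molecules at ωB97M-V/def2-TZVP//B3LYP-D3(BJ)/def2-SVP in the gas phase goes with the more negative charge on C2 at the transition state.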